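What changes between the atoms when this sulfide meets this peracid, and how high is the barrier for it?

Take the structures as drawn, `C[S:4]C.COc1ccc([C:3](=[O:1])[O:9][OH:7])cc1>>C[S:4](C)=[O:7].COc1ccc([C:3]([OH:1])=[O:9])cc1`. The step drawn here, read from left to right, is an oxidation of a sulfide or thiophene at sulfur by a peracid.

Start with what sits on the reacting atoms. Sulfur S4 carries two methyl groups and nothing else; it is neutral and has no bond to oxygen on the left-hand side. In the peracid, C3 is bonded to a benzene ring, a six-membered ring with a methoxy group para to that carbon. C3 also bears O1 through a double bond and O9 through a single bond. O9 is joined to O7, and O7 carries H7. The chain from C3 therefore runs through two oxygens and ends in a hydrogen. The methoxy group and the two methyl groups on sulfur change none of their bonds.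

Now the changes, all of them in this one drawn step. The new bond S4-O7 forms. The O7-O9 bond breaks, and the O7-H7 bond breaks as well. H7 finds a new partner on the other oxygen of the peracid: the H7-O1 bond forms. At the carbon, the O9-C3 bond rises to a double bond, and the C3-O1 bond drops to a single bond.

What is new on the right is this: S4 now bears O7 beside its two methyl groups, a sulfoxide, and C3 is the carbon of a carboxylic acid, with O9 as its carbonyl oxygen and O1 as its hydroxyl oxygen.

Counted from the separated molecules: electronic energies, gas phase, geometries from B3LYP-D3(BJ)/def2-SVP throughout. This step's barrier reads 4.8 kcal/mol at B3LYP-D3(BJ)/def2-SVP and 14.5 kcal/mol at ωB97M-V/def2-TZVP, a move by +9.7 kcal/mol. Among the 56 steps of its class computed alike the median move is +10.6 kcal/mol; between +9.7 kcal/mol and +12.2 kcal/mol lie eight of ten: this step lies at the lower edge of that span. What to allow for on a next step of this class computed alike: 1.6 kcal/mol around the barrier at B3LYP-D3(BJ)/def2-SVP with the class's median added, as in eight of ten or more of these steps. Tried on this step: 15.4 kcal/mol expected, 14.5 kcal/mol found at ωB97M-V/def2-TZVP: off by 0.9 kcal/mol, inside the allowance.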